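`C[Si](C)(C)[C:8](=[CH2:9])[CH-:5][N+:3]#[C:1]C`

On C8 of the reactant sits a trimethylsilyl group, and C8 carries a double bond to C9, a methylene end. C8 is bonded as well to C5, a carbon with one hydrogen and a formal negative charge. Next to C5 stands N3 with a formal positive charge, and N3 is joined by a triple bond to C1, which carries a methyl group. The reaction as drawn is `C[Si](C)(C)[C:8](=[CH2:9])[CH-:5][N+:3]#[C:1]C>>C[Si](C)(C)[C:8]1=[CH:5][N:3]=[C:1](C)[CH2:9]1`. As drawn, from left to right, this step is a 1,5-electrocyclisation of a C-vinyl nitrile ylide.

C9 and C1 sit at the two ends of the chain C9, C8, C5, N3, C1, so a bond between them closes a ring. The product as drawn has a five-membered ring with one nitrogen in it, and the formal charges of the reactant are gone from it. C1-C9 forms, and no bond is drawn as breaking. C5-C8 rises to a double bond, C8-C9 drops to a single bond, and C1-N3 is drawn triple on one side and double on the other. The trimethylsilyl group stays on C8 and the methyl group stays on C1 in the drawing.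

The drawing leaves open how the energy runs along this path and where the atoms stand at the saddle point. For the numbers that come, the level is B3LYP-D3(BJ)/def2-SVP in the gas phase and the energies are given in electronic energy, unless something else is named; a barrier is counted from the minimum at the reactant end of the path. Bond orders are Wiberg bond orders in the IAO basis. The path runs in one stage.

Where does the transition state lie? The transition state comes at 31% of the stretch of the path in which the bonds change. The bond to look at there is C1-C9: at 31% of the stretch of the path in which the bonds change the electronic energy at B3LYP-D3(BJ)/def2-SVP in the gas phase is 11.1 kcal/mol above the minimum at the reactant end of the path, with C1-C9 at 2.46 Å (bond order 0.31).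

How high is the barrier on this path? The calculation arrives at a barrier of 11.1 kcal/mol in electronic energy above the minimum at the reactant end of the path at B3LYP-D3(BJ)/def2-SVP in the gas phase. Right beside it stands a barrier of 8.6 kcal/mol in electronic energy above the minimum at the reactant end of the path at ωB97M-V/def2-TZVP//B3LYP-D3(BJ)/def2-SVP in the gas phase.

How far has the bond change come at the transition state? Judged by how far the bond change has come at the transition state, 24% (under 40% early, over 60% late), the transition state is early; the per cent of the stretch says where it lies on the way, which is another measure. At which point of the stretch has C1-C9 covered half of its change? C1-C9 reaches half of its change at 51% of the stretch of the path in which the bonds change.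

Then the atoms to look at are C1 and C9: at 73% of the stretch of the path in which the bonds change the electronic energy at B3LYP-D3(BJ)/def2-SVP in the gas phase is 8.4 kcal/mol below the minimum at the reactant end of the path, with C1-C9 at 1.97 Å (bond order 0.79). At 73% of that stretch the path is not yet at its end: the energy there lies 36.1 kcal/mol above the minimum at the product end of the path. The calculation assigns the step a reaction energy of -44.5 kcal/mol in electronic energy between the minima at the two ends of the path at B3LYP-D3(BJ)/def2-SVP in the gas phase. With the geometries unchanged, a better level, ωB97M-V/def2-TZVP, gives this step a reaction energy of -53.7 kcal/mol.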